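Which groups sit on the reacting atoms? Read them off the reaction as drawn: `COC(=O)[c:7]1c(=O)o[cH:3][cH:6][cH:5]1.C1CC1[CH:8]=[CH2:4]>>COC(=O)[C@:7]12C(=O)O[C@H:3]([CH:6]=[CH:5]1)[CH2:4][C@@H:8]2C1CC1`. The step drawn here, read from left to right, is a Diels-Alder reaction of a 2-pyrone with an alkene.

The pyrone is a six-membered ring made of the ring oxygen, the ring carbonyl carbon and the four carbons C7, C5, C6 and C3. What does C7 carry? It carries the methyl ester group, and the ring carbonyl carbon is its neighbour on one side. C3 carries one hydrogen and is bonded to the ring oxygen. C5 and C6 lie between C7 and C3 on the other side of the ring, each with one hydrogen.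

Now turn to the alkene. C8 carries a cyclopropyl group and one hydrogen, and C4 is the methylene end.

Which bonds change? Two bonds form: C7-C8 joins the ester-bearing carbon to the cyclopropyl-bearing carbon, and C3-C4 joins the carbon on the ring oxygen to the methylene end. In the pyrone, C7-C5 drops to a single bond, C6-C3 drops to a single bond, and C5-C6 rises to a double bond. In the alkene, C8-C4 drops to a single bond.

What is new in the product? A six-membered carbon ring has closed, and the ring carbonyl and ring oxygen now form a bridge between C7 and C3. C7 bears C8 in addition to its ester group, and C3 bears C4 in addition to its hydrogen and the ring oxygen.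

Electronic energies in the gas phase, barriers from the separated molecules; both levels on geometries from B3LYP-D3(BJ)/def2-SVP. Between B3LYP/def2-SVP and B3LYP-D3(BJ)/def2-SVP this step's barrier moves by -12.4 kcal/mol: from 25.0 kcal/mol to 12.6 kcal/mol. Its class, 180 steps computed alike, has a median of -12.4 kcal/mol for that change, with eight of ten from -13.5 kcal/mol to -11.0 kcal/mol: this step lies inside that span. The barrier at B3LYP-D3(BJ)/def2-SVP of a next step computed alike is estimated by its barrier at B3LYP/def2-SVP with the class's median added, give or take 1.4 kcal/mol: the sum lay that near in eight of ten or more of the steps counted. On this step itself the barrier at B3LYP/def2-SVP lies 12.4 kcal/mol from the one at B3LYP-D3(BJ)/def2-SVP; the median added brings it to 12.6 kcal/mol, 0.0 kcal/mol away: within the allowance. This step belongs to the 180 steps counted.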